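Nitrogen and boron sit side by side in the reactant of `COC(=O)C[N+:8](=[CH2:3])[B-:4](F)(F)[CH2:5]/[CH:1]=[CH:2]/C>>COC(=O)C[N:8]([CH2:3][C@H:2](C)[CH:1]=[CH2:5])[B:4](F)F`: N8 bears the methylene C3 through a double bond and an arm ending in a methyl ester, and B4 bears two fluorines and the methylene C5. As drawn, from left to right, this step is a transfer of the allyl group from boron to the imine carbon within the adduct of an allylborane with an imine, over a ring of six, giving an aminoborane. C5 is joined to C1, and C1 is doubly bonded to C2, with the chain drawn trans across that double bond; C2 carries a methyl group and one hydrogen. In the reactant, N8 has a formal positive charge and B4 a formal negative charge. The new bond C2-C3 forms between the methyl-bearing alkene carbon and the imine methylene, and C5-B4 breaks. C1-C5 rises to a double bond, C2-C1 drops to a single bond, and N8-C3 drops to a single bond. In the product, N8 and B4 are formally neutral: N8 holds C3, the ester arm and B4, and B4 has three neighbours, N8 and the two fluorines. C1 and C5 end as a vinyl group on C2, which also bears C3, the methyl group and one hydrogen. C2 is a stereocentre in the product, drawn with one defined configuration. Every barrier is taken from the reactant at its lowest located minimum; the structures are the gas-phase ones throughout, and a solvent model is laid on them in single-point calculations; one level serves throughout, B3LYP-D3(BJ)/def2-SVP, and the energies are electronic. The transition state computed for this step is a boat; the chair lies lower in energy. This step has a barrier of 12.1 kcal/mol in the gas phase and one of 15.1 kcal/mol in a conductor-like polarizable continuum model of acetonitrile; the shift with the change of medium is +3.0 kcal/mol. With 192 steps of this class counted, the median shift of the barrier is +2.0 kcal/mol; eight of ten lie between +1.1 kcal/mol and +3.1 kcal/mol; this step belongs to those counted and lies within that span. With a further step of the class in view, add 2.0 kcal/mol to its barrier in the gas phase to estimate the one in the conductor-like model of acetonitrile, the margin being 1.1 kcal/mol, the span's greatest distance from the median; the margin is as wide as the shift scatters in the class and says nothing of a model's accuracy; more than half of the median shift is margin here (1.1 kcal/mol of 2.0 kcal/mol): the direction carries to a further step, the size much less so. Worked through for this step, 12.1 kcal/mol plus 2.0 kcal/mol equals 14.1 kcal/mol; the calculation in the conductor-like model of acetonitrile gives 15.1 kcal/mol, a distance of 1.0 kcal/mol, inside the margin; the barrier in the gas phase, left as it is, lies 3.0 kcal/mol from the value computed in the conductor-like model of acetonitrile.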